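`COC(=O)[C:5]1=[C:4](C(F)(F)F)[O:8][C:1](=[O:2])[C:6]1=[O:3]`

A: Start with what the drawing gives. C4 carries a trifluoromethyl group, and its neighbour C5 carries a methyl ester group. C1 bears the carbonyl oxygen O2, C6 bears the carbonyl oxygen O3, and O8 links C4 to C1.

B: What is the ring, and what is its fate?

A: The ring as drawn has five members. Going round it, one meets C5, C4, O8, C1 and C6. The step as drawn is `COC(=O)[C:5]1=[C:4](C(F)(F)F)[O:8][C:1](=[O:2])[C:6]1=[O:3]>>COC(=O)[C:5]([C:4](C(F)(F)F)=[O:8])=[C:6]=[O:3].[C-:1]#[O+:2]`. As drawn, from left to right, this step is a loss of carbon monoxide from a furan-2,3-dione to an alpha-oxoketene.

B: Which bonds must change, reading only the two sides of that arrow?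

A: O8-C1 breaks and C1-C6 breaks. C1 leaves with O2 as carbon monoxide, and no new bond forms anywhere. On the side that remains, O8-C4 rises to a double bond, C5-C4 drops to a single bond, and C6-C5 rises to a double bond; in the carbon monoxide, C1-O2 rises to a triple bond.

B: What did the forecaster make of those two breaking bonds?

A: The forecaster reasoned that the two bonds were not equivalent. It reasoned that the ring oxygen pulling electron density toward C4 would assist the cleavage of O8-C1. It mistakenly held that the trifluoromethyl group should stabilise the carbonyl forming on C4 and O8, though such a group in fact destabilises an adjacent carbonyl. The forecaster concluded that O8-C1 would break first and that C1-C6 would let go last as the ketene formed.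

B: As separate events, in that picture?

A: The forecaster pictured one concerted but uneven stage. It expected the transition state near the middle of the path, with the carbon-oxygen bond largely gone and the carbon-carbon bond partly present.

B: And what was to set the height of the barrier?

A: The forecaster reasoned that two bonds had to be largely broken before the ketene and the free carbon monoxide gave any stabilisation back. That cost should raise the barrier, and the electron-withdrawing substituents should lower it.

B: Then let us walk the path. What do we keep our eyes on?

A: The atom C1 and its two ring neighbours, by length and by bond order. Energies are given in electronic energy at B3LYP-D3(BJ)/def2-SVP in the gas phase, unless something else is named, and a barrier is counted from the minimum at the reactant end of the path. By bond order is meant the Wiberg bond order in the IAO basis, by charge the IAO charge.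

B: Where on the path is the saddle point, and what does C1 look like there?

A: The transition state comes at 47% of the stretch of the path in which the bonds change. Look at the two contacts of C1 at that saddle point: 47% into the stretch of the path in which the bonds change, the electronic energy at B3LYP-D3(BJ)/def2-SVP in the gas phase stands at 23.8 kcal/mol above the minimum at the reactant end of the path; O8-C1 is 2.09 Å long (bond order 0.22), C1-C6 is 2.04 Å long (0.39).

B: How high is that in plain terms, and does a second method move it?

A: The calculation gives a 23.8 kcal/mol barrier in electronic energy above the minimum at the reactant end of the path at B3LYP-D3(BJ)/def2-SVP in the gas phase. Beside it stands a 23.6 kcal/mol barrier in electronic energy above the minimum at the reactant end of the path at ωB97M-V/def2-TZVP//B3LYP-D3(BJ)/def2-SVP in the gas phase. The blind forecast of 31.0 kcal/mol for the barrier in electronic energy above the minimum at the reactant end of the path at B3LYP-D3(BJ)/def2-SVP in the gas phase was 7.2 kcal/mol too high.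

B: And its place along the path, judged by the bonds?

A: The blind forecast that the transition state would be central does not hold: judged by how far the bond changes have come, the transition state is late.

B: Now the two ring bonds. Do they change together, or one after the other?

A: Take each at its midpoint. For the ring carbon-oxygen bond, O8-C1 is half changed at 23% of the stretch of the path in which the bonds change. For the carbon-carbon bond, C1-C6 is half changed at 43% of that stretch. At the saddle point itself, at the transition state, C1-C6 is less advanced than O8-C1. As to the sequence, the blind forecast that O8-C1 would change before C1-C6 along the path holds: along the path O8-C1 changes before C1-C6.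

B: Does the path break into separate parts?

A: The forecast that the path would run in one stage holds: along the path the bonds change in one stage.

B: What is left of the bonds to C1 on the far side of the saddle point?

A: Look at C1 once more: 99% into the stretch of the path in which the bonds change, the electronic energy at B3LYP-D3(BJ)/def2-SVP in the gas phase stands at 17.9 kcal/mol above the minimum at the reactant end of the path; O8-C1 is 2.50 Å long (bond order 0.06), C1-C6 is 2.68 Å long (0.05). At 99% of that stretch the path is not yet at its end: the energy there lies 7.5 kcal/mol above the minimum at the product end of the path. The calculation finds a 10.4 kcal/mol reaction energy in electronic energy between the minima at the two ends of the path at B3LYP-D3(BJ)/def2-SVP in the gas phase.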